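`C1CC([CH2:6][C:3](=[O:7])[NH:4][c:1]2[cH:2]nc(c(c2CO)O)C(NO)=O)CCC1`

Carbon C3 holds the carbonyl oxygen O7 and the methylene carbon C6, which leads on to a cyclohexyl ring, while N4 holds H4 and C1 of a pyridine ring. In that ring, C1 stands between C2 and a carbon bearing a hydroxymethyl group. The molecule is shown here, and its moving part is the bond C3-N4: `C1CC([CH2:6][C:3](=[O:7])[NH:4][c:1]2[cH:2]nc(c(c2CO)O)C(NO)=O)CCC1`

No bond forms or breaks: this is a rotation around the carbon-nitrogen bond of an N-aryl amide. The side of O7 is held by H4 in the starting form and by C1 in the final form. The origin of both geometries and energies is OrbMol v2, which is a neural network potential.

The forecaster was given a note on the starting form, the drawing and the kind of step, and no number. It read the start as the less favoured cis arrangement of a secondary amide, with the pyridine ring pressed against the cyclohexylmethyl arm at C6, and the end as the ordinary trans anilide. It judged that the end lay lower, for the ring could turn toward the amide plane there, O7 could rest near the hydrogen on C2, and H4 could reach the oxygen of the hydroxymethyl group. It traced the barrier to the loss of donation from the nitrogen lone pair into the carbonyl, and reasoned that the electron-poor pyridine ring already competed for that pair. It added that at the transition state the exposed lone pair could accept a hydrogen bond from the hydroxymethyl hydroxyl, which pulled the barrier down further. It counted the climb from the higher cis start as the climb from the trans side less the gap between the forms. For the axis it foresaw a stretch toward a single bond as the partial double bond was lost.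

Barriers start from the first minimum, in gas-phase electronic energy. The calculation yields a barrier of 11.2 kcal/mol. The path was traced from one initial conformer. The guess for the barrier, 13.0 kcal/mol, lay 1.8 kcal/mol too high. The end lies 4.2 kcal/mol below the start. For end minus start the forecast stood at -5.0 kcal/mol, 0.8 kcal/mol too low. The same data give a barrier of 15.4 kcal/mol for the way back. OrbMol v2 imitates ωB97M-V with def2-TZVPD.

The geometry comes next, read at the same stationary points. C3-N4 stands at 1.45 Å at the top of the barrier, against 1.38 Å in the starting form and 1.38 Å in the final form. For the axis at the transition state the guess was 1.44 Å, 0.01 Å too short. The torsion angle O7-C3-N4-H4 goes from about 10° in the starting form to 69° at the top of the barrier and to about 175° in the final form. The dihedral angle O7-C3-N4-C1 reads -64° at the top of the barrier, against about 180° in the starting form and about 5° in the final form. At the top of the barrier H4 and C1 straddle the carbonyl plane and lean toward O7. The angle sum at N4 moves from 359° through about 345° at the top of the barrier to 360°. Around the axis, the neighbouring bonds and the ring complete the picture. C3-O7 is 1.22 Å in the starting form, 1.20 Å at the top of the barrier and 1.21 Å in the final form. C3-C6 is 1.51 Å in the starting form, 1.50 Å at the top of the barrier and 1.51 Å in the final form. In the starting form the twist about N4-C1 (zero when flat) is about 45°, at the top of the barrier about 20°, in the final form about 15°. A turn about C3-C6 comes with the motion. Just one of the two ways over the top was followed.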